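`CC(C)/[CH:6]=[S+:4]/[O-:3].c1coc([CH:1]=[CH2:7])c1>>CC(C)[C@@H:6]1[S:4][O:3][C@H:1](c2ccco2)[CH2:7]1`

`CC(C)/[CH:6]=[S+:4]/[O-:3].Fc1c(F)c(F)c([CH:1]=[CH2:7])c(F)c1F>>CC(C)[C@H:6]1[S:4][O:3][C@@H:1](c2c(F)c(F)c(F)c(F)c2F)[CH2:7]1`

The two reactions shown share their class: either one, taken from left to right as drawn, is a 1,3-dipolar cycloaddition of a sulfine (a thiocarbonyl oxide) to an alkene.

One group separates the two reactions: C1 carries a 2-furyl ring in the 2-furyl member and a pentafluorophenyl ring in the pentafluorophenyl member. On the left-hand side of each reaction stand two separate molecules. One is the sulfine, in which C6 bears an isopropyl group and one hydrogen and is doubly bonded to S4; S4 carries a formal positive charge and is singly bonded to O3, which carries a formal negative charge. The other is a monosubstituted alkene, with a double bond between C1 and the methylene end C7. On the right-hand side of each reaction stands one uncharged molecule, a ring of five atoms running C6, S4, O3, C1, C7. Two bonds form, and they are the same two in both members. The new bond C6-C7 links the sulfine carbon to the methylene end of the alkene. The new bond O3-C1 links the sulfine oxygen to the substituted alkene carbon. C6-S4 drops to a single bond, and C7-C1 drops to a single bond. None of the bonds drawn on the left is gone from the right-hand side, whereas the formal charges on S4 and O3 are gone. The changed group is bonded directly to C1, an atom whose bonds change: on the left-hand side C1 is an end of the alkene double bond, and on the right-hand side it is the ring carbon bonded to O3.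

Both reaction energies are defined alike: the difference between the separate, relaxed molecules of the two sides, with the left-hand side subtracted; the structures of reactants and products were optimised once, in the gas phase, and both media use them; the reaction energies compared are electronic ones, from the single level B3LYP-D3(BJ)/def2-SVP; lower means more negative or less positive, and a lower member is named only where the two differ by more than 1.0 kcal/mol. In the gas phase the 2-furyl member shows a reaction energy of -39.5 kcal/mol, the pentafluorophenyl member one of -42.1 kcal/mol: a difference of 2.6 kcal/mol, and the pentafluorophenyl member lies lower. The reaction energies in a conductor-like polarizable continuum model of acetonitrile are -36.0 kcal/mol (the 2-furyl member) and -39.5 kcal/mol (the pentafluorophenyl member); the pentafluorophenyl member's reaction energy is the lower of the two, by 3.5 kcal/mol. The difference, the pentafluorophenyl member's reaction energy less the 2-furyl member's, is itself a reaction energy: that of a formal exchange, the pentafluorophenyl member's reaction run forwards and the 2-furyl member's run backwards. From the gas phase to the conductor-like model of acetonitrile, +3.5 kcal/mol is the shift of the 2-furyl member's reaction energy and +2.6 kcal/mol that of the pentafluorophenyl member's; the difference was -2.6 kcal/mol and becomes -3.5 kcal/mol: a change of 0.9 kcal/mol. The count for this class covers 480 pairs built from 376 reactions: one reaction energy shifts by 3.4 kcal/mol and a pair's difference by 0.6 kcal/mol (median sizes); in eight pairs out of ten the difference changes by 1.1 kcal/mol at most; a lower member is named in the gas phase in 374 pairs; in the conductor-like model of acetonitrile that member stays lower in 338, gives way in none, and the call is too close in 36; that count includes this pair. On a further pair from this class, estimate the difference in the conductor-like model of acetonitrile by the one in the gas phase; eight times out of ten the two lie within 1.1 kcal/mol; in 338 of the 374 ranked pairs the lower member stays the same; the 0.6 kcal/mol of a difference compares with 3.4 kcal/mol for a reaction energy on its own: at least double; the 1.1 kcal/mol reflects how the differences scatter, not how accurate the continuum model is. For this pair the rule is off by 0.9 kcal/mol, a miss within the 1.1 kcal/mol that covers eight pairs in ten; in the gas phase as in the conductor-like model of acetonitrile, the lower reaction energy belongs to the pentafluorophenyl member.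

How often such an estimate holds was counted on some computed cases of the class; for further cases it may hold less often.

Oxidised sulfur needs a larger basis than def2-SVP. The gas-phase reaction energies are better taken from ωB97M-V/def2-TZVP, which on the same geometries gives -32.8 kcal/mol for the 2-furyl member and -34.9 kcal/mol for the pentafluorophenyl member.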